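In `Cc1ccc([N:7]=[N+:3]=[N-:2])cc1.O=[N+]([O-])[CH:9]=[CH2:5]>>Cc1ccc([N:7]2[N:3]=[N:2][C@@H:9]([N+](=O)[O-])[CH2:5]2)cc1`, C9 bears the nitro group and C5 is the methylene end of the alkene, while N7 carries the tolyl ring and N2 is the terminal nitrogen of the azide. As drawn, from left to right, this step is a 1,3-dipolar cycloaddition of an azide to an alkene. Two bonds form, N7-C5 and N2-C9, and C5-C9 and N3-N7 each drop to a single bond. The drawn product carries a five-membered ring.

From these structures the forecaster reasoned that the nitro group would lower the empty orbital of the alkene and narrow the frontier gap. The forecaster thought the tolyl ring would make the azide richer in electrons. It judged that both effects would make the addition accessible. It expected a barrier above zero, because the azide would have to bend and the alkene would have to pyramidalize. The forecaster reasoned that turning the alkene pi bond and one nitrogen-nitrogen pi interaction into two new sigma bonds would release energy. It expected the loss of the azide's stabilization and of the nitro group's conjugation with the alkene to offset part of that gain.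

For the energies that follow, unless something else is named, barriers are counted from the separated molecules and given in electronic energy, in the gas phase, at ωB97M-V/def2-TZVP//B3LYP-D3(BJ)/def2-SVP. The calculation gives a barrier that comes to 14.7 kcal/mol above the separated molecules, in electronic energy at ωB97M-V/def2-TZVP//B3LYP-D3(BJ)/def2-SVP in the gas phase. As to the height of the climb, the blind forecast of 14.0 kcal/mol for the barrier in electronic energy above the separated molecules at ωB97M-V/def2-TZVP//B3LYP-D3(BJ)/def2-SVP in the gas phase turned out 0.7 kcal/mol too low, which counts as a hit.

The same saddle point can be quoted in other kinds of energy. The next entry is a barrier that comes to 15.8 kcal/mol above the separated molecules, in electronic energy with zero-point energy at ωB97M-V/def2-TZVP//B3LYP-D3(BJ)/def2-SVP in the gas phase. Thermal terms then lead to a barrier that comes to 15.3 kcal/mol above the separated molecules, in enthalpy at ωB97M-V/def2-TZVP//B3LYP-D3(BJ)/def2-SVP in the gas phase. The quantity that enters the rate constant of a step is the reversible work needed, at fixed temperature and pressure, to bring the reactants to the transition state. The harmonic treatment gives a barrier that comes to 28.0 kcal/mol above the separated molecules, in free energy (harmonic, 1 atm) at ωB97M-V/def2-TZVP//B3LYP-D3(BJ)/def2-SVP in the gas phase. A change of standard state gives a barrier that comes to 26.2 kcal/mol above the separated molecules, in free energy (harmonic, 1 M) at ωB97M-V/def2-TZVP//B3LYP-D3(BJ)/def2-SVP in the gas phase. The separate treatment of the low modes gives a barrier that comes to 29.3 kcal/mol above the separated molecules, in free energy (low modes after Grimme, 1 atm) at ωB97M-V/def2-TZVP//B3LYP-D3(BJ)/def2-SVP in the gas phase. With the other standard state, that treatment gives a barrier that comes to 27.4 kcal/mol above the separated molecules, in free energy (low modes after Grimme, 1 M) at ωB97M-V/def2-TZVP//B3LYP-D3(BJ)/def2-SVP in the gas phase.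

The count can also start from the complex that the two partners form at the reactant end of the path. From that zero the calculation finds a barrier that comes to 19.4 kcal/mol above the complex of the two partners, in electronic energy at ωB97M-V/def2-TZVP//B3LYP-D3(BJ)/def2-SVP in the gas phase. The free-energy counterpart is a barrier that comes to 21.3 kcal/mol above the complex of the two partners, in free energy (low modes after Grimme, 1 atm) at ωB97M-V/def2-TZVP//B3LYP-D3(BJ)/def2-SVP in the gas phase.

Where does the step lead? The path closes with a reaction energy of -24.5 kcal/mol between the minima at the two ends of the path, in electronic energy at ωB97M-V/def2-TZVP//B3LYP-D3(BJ)/def2-SVP in the gas phase. The geometry level has a reaction energy of -20.3 kcal/mol between the minima at the two ends of the path, in electronic energy at B3LYP-D3(BJ)/def2-SVP in the gas phase. The two sides show a reaction energy of -29.3 kcal/mol between the separate, relaxed molecules of the two sides, in electronic energy at ωB97M-V/def2-TZVP//B3LYP-D3(BJ)/def2-SVP in the gas phase. The blind forecast of -25.0 kcal/mol for the reaction energy in electronic energy between the separate, relaxed molecules of the two sides at ωB97M-V/def2-TZVP//B3LYP-D3(BJ)/def2-SVP in the gas phase turned out 4.3 kcal/mol too high.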